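You begin with the bonds that have to be made and broken, and you read them by atom label off the reaction: `CN(C)C(=O)[C:3]1=[CH:2][C@@H:7](C)[S:6](=O)(=O)[CH2:4]1>>CN(C)C(=O)[C:3](/[CH:2]=[CH:7]/C)=[CH2:4].O=[S:6]=O`. The step drawn here, read from left to right, is a cheletropic loss of sulfur dioxide from a 3-sulfolene to a diene. What stands on the left? One molecule, a five-membered ring of one sulfur atom and four carbons, carrying a methyl group and a dimethylamide group. Which atom carries what? S6 bears two oxygens and is bonded to C7 and C4. C7 carries the methyl group and one hydrogen, and its configuration is drawn as defined. C4 is a methylene carbon. C3 carries the dimethylamide group and is doubly bonded to C2, which bears one hydrogen. Which bonds go? C7-S6 breaks and C4-S6 breaks, and S6 leaves with its two oxygens as sulfur dioxide, one of the two molecules on the right. What changes among the carbons? C7-C2 rises to a double bond, C3-C4 rises to a double bond, and C2-C3 drops to a single bond. The other molecule on the right is an open chain of four carbons, with a methylene end at C4, the dimethylamide group on C3 and the methyl group on C7. Its double bond at C7 is drawn trans. The two levels differ in how the energy is computed, not in the structures: the geometries are those of B3LYP-D3(BJ)/def2-SVP; a reaction energy is the difference between the separate, relaxed molecules of the two sides; electronic energies in the gas phase are used throughout. The reaction energy of this step is 10.1 kcal/mol at B3LYP-D3(BJ)/def2-SVP, 17.6 kcal/mol at ωB97M-V/def2-TZVP; the shift is +7.5 kcal/mol. In this class, with 493 steps counted, the shift has a median of +8.8 kcal/mol, eight of ten from +7.6 kcal/mol to +10.1 kcal/mol; among those counted, this step lies under that span. For a further step of this class, the estimate of the reaction energy at ωB97M-V/def2-TZVP is the value at B3LYP-D3(BJ)/def2-SVP plus 8.8 kcal/mol, allowing 1.3 kcal/mol, that span's farthest reach from its median; that margin is on the change of level alone. Worked on this step, 10.1 kcal/mol plus 8.8 kcal/mol makes 18.9 kcal/mol; at ωB97M-V/def2-TZVP the calculation gives 17.6 kcal/mol, 1.3 kcal/mol away, inside the margin; a step beyond the span's end nearer the median can still lie inside the margin, which is the span's longer side.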